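`C[N:7]=[O:6].O[CH2:9][CH:2](O)[OH:4]`

Take the two molecules one at a time and read what sits on the reacting atoms. In one of them, N7 carries a methyl group and a double bond to O6. In the other, C2 carries two hydroxyl groups and the carbon C9, and one of those hydroxyl groups is O4 with its hydrogen H4. C9 is a methylene carbon with a hydroxyl group of its own. Here is the step as drawn: `C[N:7]=[O:6].O[CH2:9][CH:2](O)[OH:4]>>O[CH:2]=[O:4].C[N:7]([OH:6])[CH2:9]O`.

What must happen, then? Compare the two sides and you can list it yourself. Two bonds form, C9-N7 and H4-O6. Two bonds break, C2-C9 and O4-H4. C2-O4 rises to a double bond and N7-O6 drops to a single bond. Walk round the reacting atoms from H4 through O4, C2, C9 and N7 to O6 and back to H4, and you have counted a ring of six atoms at the transition state.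

What could you say from the structures alone? The forecaster reasoned that the migrating group here was a carbon and that this would be the demanding part. Carbon transfer through a cyclic array should need a heavily stretched C2-C9 with weak overlap to N7. The forecaster expected a barrier above that of a hydrogen transfer through such a ring. The forecaster guessed a figure for that barrier from these arguments alone. The forecaster reasoned that the proton was mobile and that O6 was basic. H4 should then be on its way to O6 before C2-C9 had stretched much. The path was expected to run in two stages through a single saddle, with proton motion in the first and the heavy atoms moving in the second. The forecaster concluded that the transition state would be central.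

Now to the calculation, and to the convention for all that comes. Unless something else is named, an energy here is an electronic energy at B3LYP-D3(BJ)/def2-SVP in the gas phase, and a barrier is counted from the complex of the two partners. The charges are IAO charges and the bond orders are of Wiberg's kind, in the IAO basis.

How high is the summit? The calculation finds a barrier in electronic energy above the complex of the two partners at B3LYP-D3(BJ)/def2-SVP in the gas phase that comes to 61.0 kcal/mol. Beside it stands a barrier in electronic energy above the complex of the two partners at ωB97M-V/def2-TZVP//B3LYP-D3(BJ)/def2-SVP in the gas phase that comes to 76.4 kcal/mol. On the height, the blind forecast of 40.0 kcal/mol for the barrier in electronic energy above the complex of the two partners at B3LYP-D3(BJ)/def2-SVP in the gas phase lies 21.0 kcal/mol under the calculated value.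

Where on the path does that summit lie? The transition state comes at 40% of the stretch of the path in which the bonds change. The blind forecast that the transition state would be central holds: judged by how far the bond changes have come, the transition state is central.

Do the four bonds change together or one after the other? Start with the bond between the two carbons. C2-C9 is half changed at 38% of the stretch of the path in which the bonds change. Next come the two bonds to H4, the one that forms and the one that breaks. H4-O6 is half changed at 40% of that stretch. O4-H4 is half changed at 40% of that stretch. And the new bond at nitrogen? C9-N7 is half changed at 49% of that stretch.

Now stop at the transition state and compare the bonds there. H4-O6 and O4-H4 are about equally far along at the transition state. At the transition state, H4-O6 is further along than C9-N7. At the transition state, C9-N7 is less advanced than C2-C9. As for the sequence, the blind forecast that H4-O6 would change before C2-C9 along the path stays open: the calculation does not settle it. And the shape of the path? The forecast that the path would run in two stages does not hold: the path has a single stage.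

Now walk on over the summit. Keep your eye on the distance between C9 and N7, and on what remains between C2 and C9. Where does H4 stand now, on O4 or on O6? 50% into the stretch of the path in which the bonds change, the electronic energy at B3LYP-D3(BJ)/def2-SVP in the gas phase stands at 53.5 kcal/mol above the complex of the two partners; C9-N7 is 2.34 Å long (bond order 0.50), H4-O6 is 1.00 Å long (0.69), C2-C9 is 2.41 Å long (0.17), O4-H4 is 1.48 Å long (0.17).

Walk on to the edge of the stretch in which the bonds change, and ask the same of all four bonds. 100% into that stretch the energy stands at -1.4 kcal/mol; C9-N7 is 1.57 Å long (bond order 0.91), H4-O6 is 0.97 Å long (0.80), C2-C9 is 2.85 Å long (0.01), O4-H4 is 1.73 Å long (0.07).

At 100% of that stretch the path is not yet at its end: the energy there lies 14.8 kcal/mol above the minimum at the product end of the path. The step as a whole has a reaction energy in electronic energy between the minima at the two ends of the path at B3LYP-D3(BJ)/def2-SVP in the gas phase that comes to -16.2 kcal/mol.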